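In `O=c1o[cH:8][c:6](-c2ccccc2)[cH:7][cH:9]1.FC(F)[C:1]#[CH:3]>>O=C1O[C@@H:8]2[C:6](c3ccccc3)=[CH:7][C@H:9]1[CH:3]=[C:1]2C(F)F`, two bonds have to form, C9-C3 and C8-C1, and none is drawn as breaking. The rest of the change lies in the bonds that stay. C3-C1 goes from triple to double as drawn. C9-C7 drops to a single bond, C6-C8 drops to a single bond, and C7-C6 rises to a double bond. C1 carries the difluoromethyl group, the phenyl group stays on C6, and the ester group of the ring links C8 to C9 in the product.

The step drawn here, read from left to right, is a Diels-Alder reaction of a 2-pyrone with an alkyne.

How high is the barrier of this step, and what does such a number stand for? Which kind of energy is quoted, and from which starting point is it counted? The saddle point is one structure, yet each answer to these questions gives it a number of its own.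

Which number opens the account? Unless something else is named, an energy here is an electronic energy at ωB97M-V/def2-TZVP on geometries from B3LYP-D3(BJ)/def2-SVP in the gas phase, and a barrier is counted from the separated molecules. On that footing the step has a barrier in electronic energy above the separated molecules at ωB97M-V/def2-TZVP//B3LYP-D3(BJ)/def2-SVP in the gas phase that comes to 18.4 kcal/mol.

What do the vibrations of the molecules do to this number? Zero-point energy is the vibrational energy that a molecule keeps even in its lowest vibrational state. With this term the step shows a barrier in electronic energy with zero-point energy above the separated molecules at ωB97M-V/def2-TZVP//B3LYP-D3(BJ)/def2-SVP in the gas phase that comes to 19.1 kcal/mol.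

Where does enthalpy place the saddle point? The calculation arrives at a barrier in enthalpy above the separated molecules at ωB97M-V/def2-TZVP//B3LYP-D3(BJ)/def2-SVP in the gas phase that comes to 18.7 kcal/mol.

And free energy? The step now carries a barrier in free energy (harmonic, 1 atm) above the separated molecules at ωB97M-V/def2-TZVP//B3LYP-D3(BJ)/def2-SVP in the gas phase that comes to 32.0 kcal/mol.

What does the treatment of the low modes do? The same saddle point stands at a barrier in free energy (low modes after Grimme, 1 atm) above the separated molecules at ωB97M-V/def2-TZVP//B3LYP-D3(BJ)/def2-SVP in the gas phase that comes to 33.0 kcal/mol.

And the standard state? Two further numbers belong here. The harmonic treatment leads to a barrier in free energy (harmonic, 1 M) above the separated molecules at ωB97M-V/def2-TZVP//B3LYP-D3(BJ)/def2-SVP in the gas phase that comes to 30.1 kcal/mol. The low modes after Grimme lead to a barrier in free energy (low modes after Grimme, 1 M) above the separated molecules at ωB97M-V/def2-TZVP//B3LYP-D3(BJ)/def2-SVP in the gas phase that comes to 31.1 kcal/mol.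

From where is all this counted? Up to here the zero has been the separated molecules, and the two partners also form a complex at the reactant end of the path. How far apart do the two zeros lie? Counted from the complex of the two partners the barrier in electronic energy at B3LYP-D3(BJ)/def2-SVP in the gas phase is 9.3 kcal/mol higher than counted from the separated molecules. Keep basis-set superposition in mind: with a double-zeta basis, partners that sit close use each other's basis functions, so the complex and the saddle point both come out a few kcal/mol too low relative to the separated molecules.

The second zero now gets barriers of its own, one kind of energy at a time. The step has a barrier in electronic energy above the complex of the two partners at ωB97M-V/def2-TZVP//B3LYP-D3(BJ)/def2-SVP in the gas phase that comes to 24.9 kcal/mol. For the last kind of energy in the account above, the step has a barrier in free energy (low modes after Grimme, 1 M) above the complex of the two partners at ωB97M-V/def2-TZVP//B3LYP-D3(BJ)/def2-SVP in the gas phase that comes to 26.3 kcal/mol.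

Where does the step lead?

The step ends with a reaction energy in electronic energy between the minima at the two ends of the path at ωB97M-V/def2-TZVP//B3LYP-D3(BJ)/def2-SVP in the gas phase that comes to -39.6 kcal/mol.

The path also shows a reaction energy in electronic energy between the minima at the two ends of the path at B3LYP-D3(BJ)/def2-SVP in the gas phase that comes to -35.4 kcal/mol.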